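In `C[C:8](C)=[CH:4]N[C:5](=O)[NH2:6]>>C[C:8](C)([CH:4]1N[C:5]1=O)[NH2:6]`, C5-C4 and C8-N6 are the bonds to be made and C5-N6 is the bond to be broken, while C8-C4 drops to a single bond. Read from the drawn structures, the amino nitrogen N6 starts on the carbonyl carbon C5 and ends on C8, the carbon that carries the two methyl groups. C4 starts as an alkene carbon, bonded to the nitrogen that links it to C5. In the product, that nitrogen, C4 and C5 make up a ring of three atoms, and C5 keeps its oxygen. The drawn reactant holds no ring. C8 ends with four single bonds, to its two methyl groups, to N6 and to C4.

At the saddle point of this step, the reacting atoms C5, C4, C8 and N6 form a ring of four atoms. This structure and the minima on both sides were optimised at B3LYP-D3(BJ)/def2-SVP, and M06-2X/def2-TZVP and ωB97M-V/def2-TZVP enter as single points on those geometries. Two questions are open. How high is the barrier at each of these levels? And how far does each single point stand from the geometry's own level?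

Energies are given in electronic energy at B3LYP-D3(BJ)/def2-SVP in the gas phase, unless something else is named, and a barrier is counted from the minimum at the reactant end of the path. The step meets an 87.1 kcal/mol barrier in electronic energy above the minimum at the reactant end of the path at B3LYP-D3(BJ)/def2-SVP in the gas phase. The first single point on these structures returns an 86.2 kcal/mol barrier in electronic energy above the minimum at the reactant end of the path at M06-2X/def2-TZVP//B3LYP-D3(BJ)/def2-SVP in the gas phase. The second yields an 84.6 kcal/mol barrier in electronic energy above the minimum at the reactant end of the path at ωB97M-V/def2-TZVP//B3LYP-D3(BJ)/def2-SVP in the gas phase.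

The two ends of the path can be set against each other in the same way. The conversion of `CC(C)=CNC(N)=O` into `CC(C)(N)C1NC1=O` carries a 46.0 kcal/mol reaction energy in electronic energy between the minima at the two ends of the path at B3LYP-D3(BJ)/def2-SVP in the gas phase. The first single point assigns it a 42.1 kcal/mol reaction energy in electronic energy between the minima at the two ends of the path at M06-2X/def2-TZVP//B3LYP-D3(BJ)/def2-SVP in the gas phase. The second assigns it a 41.8 kcal/mol reaction energy in electronic energy between the minima at the two ends of the path at ωB97M-V/def2-TZVP//B3LYP-D3(BJ)/def2-SVP in the gas phase.

The shifts of the barrier against the geometry's own level come last, in the same order. Starting with the first single point, in electronic energy in the gas phase, the change from B3LYP-D3(BJ)/def2-SVP to M06-2X/def2-TZVP//B3LYP-D3(BJ)/def2-SVP moves the barrier, counted from the minimum at the reactant end of the path, by 0.9 kcal/mol, which counts as about the same. For the second, in electronic energy in the gas phase, the change from B3LYP-D3(BJ)/def2-SVP to ωB97M-V/def2-TZVP//B3LYP-D3(BJ)/def2-SVP lowers the barrier, counted from the minimum at the reactant end of the path, by 2.5 kcal/mol.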